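On seeing `C[C:5](N)=[CH2:1].[H]/N=[CH:8]\NC>>[H]/N=[C:8](/NC)[CH2:1][CH:5](C)N`, the forecaster thought of a hydrogen on carbon adding across a carbon-carbon double bond through a ring of four atoms. Let us read the drawing slowly before we follow that thought. Partner A is `[H]/N=[CH:8]\NC`, which bears H8 and C8, and partner B is `[CH2:1]=[C:5](C)N`, which bears C1 and C5. In partner A, C8 carries H8, a doubly bonded nitrogen and the nitrogen that bears the methyl group. In partner B, C5 carries a methyl group, an amino group and the double bond to the methylene end C1. On the product side, C8 keeps its double bond to nitrogen, C1 stands as a methylene between C8 and C5, and C5 holds the former H8. We can list the changes straight from the board: C1-C8 forms, C5-H8 forms, C8-H8 breaks, and C5-C1 drops to a single bond. The ring we have to sketch has four atoms: C8, H8, C5 and C1.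

Now we follow the forecaster's reasoning from these structures. The forecaster reasoned that geometries of this kind would normally be costly to reach. It reasoned that polarity should bring that cost down. The amino group on C5 should push electron density to C1, and C8 should be electrophilic between its two nitrogens. The forecaster expected C1 to close on C8 and positive character to build at C5. The two nitrogens on C8 should make H8 hydridic, and H8 should shift as a hydride toward C5. The forecaster judged that a hydride shift across four centres would still be costly. It reasoned that the polar help would still leave the barrier clearly under that of a purely covalent addition. The forecaster expected the carbon-carbon bond to be advanced and unformed at the transition state since the polar bond formation should lead. H8 should sit roughly midway between the two carbons. The forecaster concluded that the transition state would be about central between reactants and product.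

With all of that on the board, we turn to the calculation. We fix the convention: the level is B3LYP-D3(BJ)/def2-SVP in the gas phase and the energies are given in electronic energy, unless something else is named; a barrier is counted from the separated molecules. The calculation gives a 68.2 kcal/mol barrier in electronic energy above the separated molecules at M06-2X/def2-TZVP//B3LYP-D3(BJ)/def2-SVP in the gas phase. Beside it we write a 66.5 kcal/mol barrier in electronic energy above the separated molecules at ωB97M-V/def2-TZVP//B3LYP-D3(BJ)/def2-SVP in the gas phase. Third on the board comes a 61.0 kcal/mol barrier in electronic energy above the separated molecules at B3LYP-D3(BJ)/def2-SVP in the gas phase. The blind forecast of 42.0 kcal/mol for the barrier in electronic energy above the separated molecules at B3LYP-D3(BJ)/def2-SVP in the gas phase was 19.0 kcal/mol too low.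

Let us draw the saddle point itself, starting from the atoms that meet. For the new carbon-carbon bond the path offers a C1-C8 distance of 1.52 Å at the product end of the path and a C1-C8 distance of 1.57 Å at the transition state. The forecast of 2.05 Å for C1-C8 was 0.48 Å too long. We go over to the migrating hydrogen, where the optimised structures have a C5-H8 distance of 1.11 Å at the product end of the path and a C5-H8 distance of 1.80 Å at the transition state. The forecast of 1.45 Å for C5-H8 was 0.35 Å too short. Its bond to the carbon it leaves shows a C8-H8 distance of 1.10 Å at the reactant end of the path and a C8-H8 distance of 1.24 Å at the transition state.

We bring two measures to the board beside the distances: bond orders are Wiberg bond orders in the IAO basis and charges are IAO charges. At the saddle point we write down a C1-C8 bond order of 0.91 at the transition state and a C5-H8 bond order of 0.20. The other two bonds on our list show a C8-H8 bond order of 0.66 and a C5-C1 bond order of 1.02. Charge passes between the molecules as well: partner A has taken up 0.32 e of charge at the transition state, and partner B has given up 0.32 e of charge at the transition state.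

How far has each bond come? For the carbon-carbon bond, C1-C8 stands at 92% of its change in bond order at the transition state. We put the two bonds to the hydrogen under it: C5-H8 stands at 21% of its change in bond order, and C8-H8 stands at 28% of its change in bond order. Following the whole path, we note that along the path C5-H8 lags behind C1-C8, and along the path C8-H8 lags behind C1-C8. For the hydrogen's two bonds, along the path C8-H8 and C5-H8 change together. As for the course of the reaction as a whole, the path runs in one stage. On average the three forming and breaking bonds stand at 47% of their change in bond order at the transition state. The last entry on the board is a synchronicity of 0.52 at the transition state. The blind forecast that the transition state would be central holds: this is a central transition state.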